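Here is today's problem. Take the step `ON=C1C[NH+:9]([CH3:4])[CH-:7]1>>O/N=C1\C[NH:9][C@@H:7]1[CH3:4]`, in which a methyl group changes its place on a four-membered ring. How high is the barrier, and what is the reaction energy? The convention in which you give both is this: what follows is electronic energy at B97-D3/def2-mSVP in the gas phase wherever nothing else is named, with each barrier counted from the reactant as the data set optimised it. Bond orders, charges and any energy named at B3LYP-D3(BJ)/def2-SVP are ours, on the geometries of the data set of Grambow, Pattanaik and Green; the energies at B97-D3/def2-mSVP are that set's own; it checked that the motion of the imaginary mode fits the bonds that change, and it reports no path followed down from the saddle point. The data set lists this step in the opposite direction: the side told here as the reactant is the one that it lists as the product, and the barrier told here is counted from the data set's own energies of the saddle point and of that side.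

Now the solution, and you begin with the drawings alone. What do you see in the reactant `[CH3:4][NH+:9]1[CH-:7]C(=NO)C1`? A four-membered ring that holds one nitrogen and three carbons. The nitrogen, N9, is drawn with a positive formal charge and bears a hydrogen and the methyl carbon C4. Its ring neighbour C7 is drawn with a negative formal charge and bears one hydrogen. The ring carbon beyond C7 carries the oxime group, and a methylene closes the ring back to N9.

What do you see in the product `[CH3:4][C@H:7]1[NH:9]C/C1=N\O`? The same ring and the same oxime group, with both formal charges gone. The methyl group now stands on C7, and N9 keeps only its hydrogen and its two ring bonds.

Which bonds change, then? Two of them. C4-N9 breaks. C4-C7 forms. N9 and C7 are bonded to each other in both drawings, so the reacting atoms C4, N9 and C7 make a ring of three atoms at the saddle point.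

Where does the methyl carbon stand between its two partners there? In the reactant the calculation gives a C4-N9 distance of 1.49 Å in the reactant as the data set optimised it. At the saddle point it gives C4-N9 at 1.88 Å and C4-C7 at 2.13 Å at the transition state. The bond that is made has a C4-C7 distance of 1.52 Å in the product as the data set optimised it.

How much bonding does each contact hold at the saddle point? A word on terms comes here: by bond order is meant the Wiberg bond order in the IAO basis, by charge the IAO charge, at B3LYP-D3(BJ)/def2-SVP on the data set's geometries. The calculation gives a C4-N9 bond order of 0.50 at the transition state and a C4-C7 bond order of 0.37. On the share of change for each: C4-N9 has made 50% of its change in bond order, and C4-C7 has made 35% of its change in bond order. Averaged over both, the two forming and breaking bonds have made 42% of their change in bond order on average. What kind of transition state does that make? This is a central transition state.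

What of the drawn charges on N9 and C7? For the carbon the calculation gives C7 with a charge of -0.38 e in the reactant as the data set optimised it and then C7 with a charge of -0.24 e at the transition state. For the nitrogen it gives N9 with a charge of -0.05 e in the reactant as the data set optimised it and then N9 with a charge of -0.27 e at the transition state.

Is the stationary point a proper saddle point? The frequencies show a single imaginary frequency of 832i cm-1.

Now you have arrived at the two energies that were asked for. How high is the climb? The calculation gives a barrier in electronic energy at B97-D3/def2-mSVP in the gas phase (above the reactant as the data set optimised it) that comes to 54.9 kcal/mol. And what separates the two sides? The calculation gives a reaction energy in electronic energy at B97-D3/def2-mSVP in the gas phase (between the two sides as the data set optimised them) that comes to -44.6 kcal/mol. What does the way back cost? For that the calculation gives a reverse barrier in electronic energy at B97-D3/def2-mSVP in the gas phase (above the product as the data set optimised it) that comes to 99.5 kcal/mol.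

Answer: a barrier of 54.9 kcal/mol in electronic energy at B97-D3/def2-mSVP in the gas phase (above the reactant as the data set optimised it); a reaction energy of -44.6 kcal/mol in electronic energy at B97-D3/def2-mSVP in the gas phase (between the two sides as the data set optimised them).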